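As drawn, `[O:1]=[CH2:2].C=[C:7](C)[CH:3](N)[NH2:6]>>C=[C:7](C)[CH2:2][OH:1].[H]/[N:6]=[CH:3]\N` sets formaldehyde beside a diamine in which two amino groups share C3 and the neighbouring C7 carries a methyl group and a double bond to a methylene end. In this step a carbon-carbon bond forms, a hydrogen-oxygen bond forms, a carbon-carbon bond breaks, a hydrogen-nitrogen bond breaks, a carbon-nitrogen single bond becomes a double bond and a carbon-oxygen double bond becomes a single bond; the steps of its class, steps that start from two molecules, taken from a public data set and computed anew, all share this pattern of bonds between the same elements. Membership goes by the changing bonds and by which of them share an atom, not by what else the molecules bear; the largest member has 10 non-hydrogen atoms. C3 also carries one hydrogen, and C7 carries none. N6 is the amino nitrogen that reacts, and H6 is one of its two hydrogens; the other amino group on C3 bears no label. In formaldehyde, `[O:1]=[CH2:2]`, C2 bears two hydrogens and a double bond to O1. The step transfers C7 from C3 to C2: C2-C7 forms and C7-C3 breaks. H6 passes from N6 to O1: O1-H6 forms and H6-N6 breaks. C3-N6 rises to a double bond, and C2-O1 drops to a single bond. At the saddle point the reacting atoms O1, C2, C7, C3, N6 and H6 form a ring of six atoms. One product, `C=[C:7](C)[CH2:2][OH:1]`, is an alcohol in which C7 now bears C2 and O1 now bears the former H6; in the other, `[H]/[N:6]=[CH:3]\N`, C3 now bears a double bond to N6, and N6 bears a single hydrogen. Gas phase, electronic energies, barriers from the separated molecules; the geometries come from B3LYP-D3(BJ)/def2-SVP. At M06-2X/def2-TZVP this step's barrier is 46.1 kcal/mol, at ωB97M-V/def2-TZVP 47.6 kcal/mol: a move by +1.5 kcal/mol. For that change the class's median is +1.6 kcal/mol over 98 steps computed alike; eight of ten lie between +0.6 kcal/mol and +2.7 kcal/mol; this step lies inside that span. The barrier at ωB97M-V/def2-TZVP of a next step computed alike is estimated by its barrier at M06-2X/def2-TZVP with the class's median added, give or take 1.1 kcal/mol: the sum lay that near in eight of ten or more of the steps counted. Left as it stands, this step's 46.1 kcal/mol at M06-2X/def2-TZVP lies 1.5 kcal/mol from its barrier at ωB97M-V/def2-TZVP; the class's median added gives a sum of 47.7 kcal/mol, 0.1 kcal/mol away: within the allowance. This step belongs to the 98 steps counted.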